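Which groups sit on or next to the reacting atoms in `C[C@H:5]1[CH:6]=[C:3](c2cccc(Cl)c2)[CH2:2][S:7]1(=O)=O>>C/[CH:5]=[CH:6]/[C:3](c1cccc(Cl)c1)=[CH2:2].O=[S:7]=O`?

The step drawn here, read from left to right, is a cheletropic loss of sulfur dioxide from a 3-sulfolene to a diene.

C5 carries a methyl group and one hydrogen, and it is a stereocentre as drawn. C2 is a methylene group. Both are bonded to S7, which carries two oxygens, each drawn with a double bond. C3, the neighbour of C2, bears a phenyl ring with a chlorine at the meta position. C6, the neighbour of C5, bears one hydrogen.

What stands on each side? The reactant `C[C@H:5]1[CH:6]=[C:3](c2cccc(Cl)c2)[CH2:2][S:7]1(=O)=O` is a five-membered cyclic sulfone with one carbon-carbon double bond. The product side holds two separate molecules. One is the diene `[CH2:2]=[C:3](/[CH:6]=[CH:5]/C)c1cccc(Cl)c1`, an open chain that runs from the methyl group through C5, C6 and C3 to a methylene end at C2. The other is `O=[S:7]=O`, which consists of S7 and its two oxygens and holds no carbon.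

Which bonds are gone? Two bonds break, C5-S7 and C2-S7, and S7 leaves the carbon skeleton.

Which bonds are new? No bond joins atoms that were apart in the reactant. The change lies between atoms bonded on both sides: C5-C6 rises to a double bond, C3-C2 rises to a double bond, and C6-C3 drops to a single bond.

What becomes of the stereocentre at C5? In the diene, C5 is a doubly bonded carbon with its methyl group and one hydrogen, and the stereocentre is gone. The new double bond is drawn trans, with the methyl group and C3 on opposite sides.

By reaction energy is meant the difference between the separate, relaxed molecules of the two sides; one set of geometries, optimised at B3LYP-D3(BJ)/def2-SVP, serves both levels; the energies are electronic, in the gas phase.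

For this step the calculation gives a reaction energy of 17.5 kcal/mol at M06-2X/def2-TZVP and of 17.9 kcal/mol at ωB97M-V/def2-TZVP; that is a shift of +0.4 kcal/mol.

Within the class, over 493 counted steps, the same change of level shifts the reaction energy by +0.8 kcal/mol in the median, by +0.4 kcal/mol to +1.5 kcal/mol in eight of ten; this step is among those counted and lies at the lower end of that span.

With a further step of this class in hand, add 0.8 kcal/mol to the value at M06-2X/def2-TZVP, and the result estimates that step's reaction energy at ωB97M-V/def2-TZVP; 0.7 kcal/mol is the margin, that span's farthest reach from its median; the margin tells how well the one level can stand in for the other in this class, not how accurate either is.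

On this step: 17.5 kcal/mol plus 0.8 kcal/mol gives 18.3 kcal/mol, against 17.9 kcal/mol at ωB97M-V/def2-TZVP; the two values lie 0.4 kcal/mol apart, inside the margin.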